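At the transition state of this step, which of the two new carbon-carbon bonds is the shorter one? The reaction as drawn is `Clc1cccc(c1/[CH:1]=[CH:7]/C(=O)c1[nH]ccc1)Cl.[CH:9]1C[CH:3]=[CH:4][CH:6]=1.C(c1cc(cc(C(F)(F)F)c1)NC(Nc1cc(cc(c1)C(F)(F)F)C(F)(F)F)=S)(F)(F)F>>c1cc(Cl)c([C@H:1]2[C@H:3]3[CH:4]=[CH:6][C@H:9](C3)[C@@H:7]2C(=O)c2[nH]ccc2)c(c1)Cl.FC(F)(c1cc(C(F)(F)F)cc(NC(Nc2cc(C(F)(F)F)cc(c2)C(F)(F)F)=S)c1)F`. As drawn, the step is a Diels-Alder reaction of an unsaturated carbonyl compound with a thiourea beside it.

The structures give the bonds at stake. In the substrate, C7 and C1 are the two carbons of the alkene. C7 bears the carbonyl group, and the carbonyl carbon is joined on its other side to a pyrrole ring, at the ring carbon next to nitrogen. C1 bears a phenyl ring with a chlorine on each of the two ring carbons beside the point of attachment. In the cyclopentadiene, C3=C4 and C6=C9 are the double bonds, C4-C6 is the single bond between them, and an unlabelled methylene carbon links C3 and C9. The diaryl thiourea, with two trifluoromethyl groups on each aryl ring, is drawn unchanged on both sides of the arrow, and none of its atoms takes part in the bonds that form.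

Two bonds form, C1-C3 and C7-C9. C7-C1 becomes single. C3-C4 and C6-C9 drop to single bonds as well, while C4-C6 becomes a double bond. In the drawn product, the methylene carbon bridges C3 and C9. Both energies and geometries rest on OrbMol v2, which is a neural network potential. The potential imitates ωB97M-V with def2-TZVPD. A small network trained on related steps at the potential's target DFT level corrected both geometries and energies.

Does C1, which bears the aryl ring, or C7, which bears the carbonyl group, lie closer to its diene carbon at the saddle point? C1-C3 in the transition structure, 2.09 Å, is shorter than C7-C9, 2.35 Å. For comparison, the calculation yields a C1-C3 length of 1.57 Å at the product end and C7-C9 measuring 1.59 Å at the product end of the path.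

Wiberg bond orders come from GFN2-xTB. What bond orders do the two new bonds carry at the transition state? The computed structure shows a bond order of 0.37 for C1-C3 in the transition state and a bond order of 0.24 for C7-C9. What of the bonds that were drawn in the alkene and the diene? The alkene carbons of the substrate show a bond order of 1.40 for C7-C1. The ring of the cyclopentadiene shows a bond order of 1.42 for C3-C4, a bond order of 1.39 for C4-C6 and a bond order of 1.50 for C6-C9.

How high is the barrier, and where does the step finish in energy? Numbers mean gas-phase electronic energy, counted from the starting minimum; at the reactant end the molecules lie together as one complex. The calculation gives a barrier that comes to 19.7 kcal/mol. For the step as a whole, it has a -16.1 kcal/mol reaction energy between the path's two minima, where the products lie together as one complex. Only one starting conformer and arrangement of the partners was followed. A hydrogen bond that is not drawn joins a hydrogen on nitrogen of the diaryl thiourea to a carbonyl oxygen at all three points. The carbonyl group on the alkene lies away from the diene (exo), and the other approach is not told here.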